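What do the atoms do, bond by bond, when this ketene meets this alkyne?

Good question, and the place to begin is the reactant end, with the two molecules as drawn. The whole change is `O=[C:6]=[C:9](F)F.COC(=O)C[C:7]#[C:4]C(F)(F)F>>COC(=O)C[C:7]1=[C:4](C(F)(F)F)[C:6](=O)[C:9]1(F)F`. As drawn, from left to right, this step is a [2+2] cycloaddition of a ketene with an alkyne to a cyclobutenone.

Start with the ketene, `O=[C:6]=[C:9](F)F`. Its carbon C6 holds the oxygen and is double-bonded to C9, and C9 carries both fluorines. Now the alkyne, `COC(=O)C[C:7]#[C:4]C(F)(F)F`. Its triple bond joins C7 and C4. C7 carries a methylene group that leads on to the methyl ester, and C4 carries the trifluoromethyl group.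

The product is `COC(=O)C[C:7]1=[C:4](C(F)(F)F)[C:6](=O)[C:9]1(F)F`, which holds a four-membered ring with a ketone carbonyl and a carbon bearing two fluorines. Read the atoms round that ring: C7 is bonded to C4, C4 to C6, C6 to C9, and C9 back to C7. Two bonds form, C9-C7 and C6-C4. C9-C6 drops to a single bond. C4-C7, triple in the alkyne, is double in the ring. Two things stay open, and we take each up where the path reaches it.

Two conventions come next, for everything we read along the way. Energies are given in electronic energy at B3LYP-D3(BJ)/def2-SVP in the gas phase and a barrier is counted from the complex of the two partners, unless something else is named. By bond order is meant the Wiberg bond order in the IAO basis.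

Now walk the path from the reactant end, keeping your eye on C9 and C7 and on C6 and C4. Once 1% of the stretch of the path in which the bonds change lies behind, the electronic energy at B3LYP-D3(BJ)/def2-SVP in the gas phase has come to 8.2 kcal/mol above the complex of the two partners; C9-C7 measures 2.96 Å (bond order 0.02), C6-C4 measures 2.40 Å (0.10).

Where does the transition state lie? 14% of the stretch of the path in which the bonds change lies before the transition state. Judged by how far the bond changes have come at the transition state, 20% on average (under 40% early, over 60% late), the transition state is early; the per cent of the stretch says where it lies on the way, which is another measure. The climb to it is an 11.2 kcal/mol barrier above the complex of the two partners, in electronic energy at B3LYP-D3(BJ)/def2-SVP in the gas phase. Beside it stands a 14.1 kcal/mol barrier above the complex of the two partners, in electronic energy at ωB97M-V/def2-TZVP//B3LYP-D3(BJ)/def2-SVP in the gas phase.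

Which of the two new bonds has come further at that point? At the transition state, C6-C4 is further along than C9-C7.

And do C9-C7 and C6-C4 change together or one after the other? Along the path C9-C7 lags behind C6-C4. C6-C4 reaches half of its change at 19% of the stretch of the path in which the bonds change. C9-C7 reaches half of its change at 67% of that stretch. The path runs in two stages through a single transition state, with no minimum between them.

Stay with C9 and C7 for the next stop on the path, and read C6 and C4 beside them. Once 74% of the stretch of the path in which the bonds change lies behind, the electronic energy at B3LYP-D3(BJ)/def2-SVP in the gas phase has come to 6.3 kcal/mol below the complex of the two partners; C9-C7 measures 2.08 Å (bond order 0.57), C6-C4 measures 1.52 Å (0.89).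

At 74% of that stretch the path is not yet at its end: the energy there lies 60.8 kcal/mol above the minimum at the product end of the path. The whole step has a reaction energy that comes to -67.1 kcal/mol between the minima at the two ends of the path, in electronic energy at B3LYP-D3(BJ)/def2-SVP in the gas phase.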